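`CC(C)(C)[S@:1](=[O:6])[S:8][CH2:4]c1cc(F)cc(F)c1>>CC(C)(C)[S:1][OH:6].Fc1cc(F)cc([CH:4]=[S:8])c1`

`CC(C)(C)[S@:1](=[O:6])[S:8][CH2:4]C#N>>CC(C)(C)[S:1][OH:6].N#C[CH:4]=[S:8]`

Taken from left to right as drawn, each of the two reactions is a syn elimination of a thiosulfinate over five centres, giving a thiocarbonyl compound and a sulfenic acid.

The same five atoms carry the change in both the 3,5-difluorophenyl member and the cyano member: S1, O6, S8, C4 and H4. On the left-hand side of each reaction stands one molecule, a thiosulfinate. Its S1 bears a tert-butyl group, a double bond to O6 and a single bond to S8, and S8 is bonded to C4, which holds H4. On the right-hand side stand two molecules: a sulfenic acid, with the tert-butyl group on S1, then O6, then H4, and a thiocarbonyl compound, with S8 as the thiocarbonyl sulfur on C4. The sulfenic acid is one and the same molecule in the two members. The new bond of the right-hand side is H4-O6. H4-C4 breaks, and S8-S1 breaks. C4-S8 rises to a double bond, and S1-O6 drops to a single bond.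

The one group that is changed is the group on C4: a 3,5-difluorophenyl group in the 3,5-difluorophenyl member, a cyano group in the cyano member. It sits on an atom whose bonds change, on both sides. On the left-hand side it shares C4 with H4, a second hydrogen and S8; on the right-hand side it stands on the thiocarbonyl carbon C4, with one hydrogen and the double bond to S8. S1, O6 and H4 belong to the other product, which holds no part of that group.

For both members the reaction energy is taken between the separate, relaxed molecules of the two sides, right-hand side less left-hand side; which member has the lower, that is the more negative, reaction energy is said only for differences above 1.0 kcal/mol; the four numbers rest on the structures optimised at B3LYP-D3(BJ)/def2-SVP, on which the harmonic frequencies are computed at the same level; neither the level nor the medium changes: each number is a reaction energy at B3LYP-D3(BJ)/def2-SVP in the gas phase; in the free energies the temperature is 298.15 K and each molecule is an ideal gas at 1 atm; two product molecules have more free motion than the one reactant had, and only the free energy counts that gain of entropy.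

The 3,5-difluorophenyl member has a reaction energy of 15.4 kcal/mol in electronic energy, the cyano member one of 22.9 kcal/mol; the 3,5-difluorophenyl member's reaction energy is the lower of the two, by 7.5 kcal/mol.

The 3,5-difluorophenyl member's reaction energy in free energy amounts to 1.3 kcal/mol, the cyano member's to 8.3 kcal/mol; the difference comes to 7.0 kcal/mol, and the lower value belongs to the 3,5-difluorophenyl member.

The difference, the cyano member's reaction energy less the 3,5-difluorophenyl member's, is what a formal exchange would cost or give: the cyano member's reaction forwards together with the 3,5-difluorophenyl member's backwards.

The 3,5-difluorophenyl member's reaction energy shifts by -14.1 kcal/mol between electronic energy and free energy; the cyano member's shifts by -14.6 kcal/mol; the difference was +7.5 kcal/mol and becomes +7.0 kcal/mol: a change of 0.5 kcal/mol.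

In this class, where 82 pairs of 64 reactions are counted, a reaction energy shifts by 13.8 kcal/mol in the median, a difference by 0.3 kcal/mol (sizes only); eight in ten differences change by 0.7 kcal/mol at most; of 65 pairs with a lower member in electronic energy, that member is still the lower in free energy in 63, the other one in none, and the call is too close in 2; this pair is one of the pairs counted for the class.

Looking ahead to the next pair of this class, no correction is applied: the difference in electronic energy is taken over in free energy, and eight times out of ten that misses by 0.7 kcal/mol or less; of the 65 ranked pairs the ranking survives in 63; for a single reaction energy the median shift is 13.8 kcal/mol: at least twice a difference's 0.3 kcal/mol; the accuracy of the harmonic treatment is not what these counts test.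

For this pair the rule is off by 0.5 kcal/mol, a miss within the 0.7 kcal/mol that covers eight pairs in ten; the 3,5-difluorophenyl member stays the lower member, in electronic energy and in free energy.

How often such an estimate holds was counted on some computed cases of the class; for further cases it may hold less often.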